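Start with the groups on the reacting atoms in this reaction: `CC(=O)[CH:8]=[N+:7]=[N-:1].CO[C:6](C)=[CH2:4]>>CO[C@:6]1(C)[C@H:8](C(C)=O)[N:7]=[N:1][CH2:4]1`. As drawn, from left to right, this step is a 1,3-dipolar cycloaddition of a diazo compound to an alkene.

What do you find on the left? One molecule is a chain of three atoms, C8, N7 and N1. C8 carries one hydrogen and an acetyl group, N7 has a formal positive charge, and N1, at the end of the chain, has a formal negative charge. The other molecule is an alkene with a double bond between C6 and C4. C6 carries a methoxy group and a methyl group, and C4 is a methylene end with two hydrogens.

And on the right? You see one molecule, a ring of five atoms, running C6, C8, N7, N1, C4 and back to C6, with no formal charges. Which bonds are new? There are two: C8-C6 forms, joining the carbon with the acetyl group to the carbon with the methoxy group, and N1-C4 forms, joining the end nitrogen to the methylene carbon. Which are gone? The double bond C8-N7 drops to a single bond, and the double bond C6-C4 drops to a single bond. C6 and C8 are stereocentres in the ring as drawn.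

The comparison is of electronic energies in the gas phase; the two levels differ in how the energy is computed, not in the structures: the geometries are those of B3LYP-D3(BJ)/def2-SVP; a reaction energy is the difference between the separate, relaxed molecules of the two sides. From B3LYP-D3(BJ)/def2-SVP to ωB97M-V/def2-TZVP this step's reaction energy goes from -18.7 kcal/mol to -23.8 kcal/mol, a shift of -5.1 kcal/mol. Within the class, over 719 counted steps, shifts run from -7.4 kcal/mol to -4.4 kcal/mol in eight cases of ten, with a median of -5.9 kcal/mol; among those counted, this step lies inside that span. As to a further step of the class, take 5.9 kcal/mol off the value at B3LYP-D3(BJ)/def2-SVP, and the result estimates that step's reaction energy at ωB97M-V/def2-TZVP, usually to within 1.5 kcal/mol (how far that span reaches from its median); it is the shift's spread that the margin measures: how near either level comes to the true value is another matter. On this step: -18.7 kcal/mol less 5.9 kcal/mol gives -24.6 kcal/mol; at ωB97M-V/def2-TZVP the calculation gives -23.8 kcal/mol, a gap of 0.8 kcal/mol, inside the margin.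

How often such an estimate holds was counted on some computed cases of the class; for further cases it may hold less often.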